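Before any number, what do the drawn structures say? The first molecule, `Cl[c:9]1[cH:7][cH:2][cH:6]o1`, is a ring of five atoms, one of them an oxygen. That oxygen is flanked by C9 and C6. C9 bears a chlorine; C6 bears a hydrogen, as do C2 and C7, the two carbons that complete the chain from C6 to C9. The second molecule, `C[N:5]=[O:8]`, holds the double bond N5-O8, with a methyl group on N5 and nothing but N5 on O8.

What has to change to reach `C[N:5]1[O:8][C@:9]2(Cl)[CH:7]=[CH:2][C@H:6]1O2`? C6-N5 forms and C9-O8 forms. C6-C2 drops to a single bond, C7-C9 drops to a single bond, N5-O8 drops to a single bond, and C2-C7 rises to a double bond. The oxygen ends up on the carbon that carries chlorine, the nitrogen on the carbon that carries hydrogen. At the saddle point the reacting atoms form a ring of six atoms, and its shape is exo.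

How high is the barrier, and from where is it counted? A convention is needed here: barriers are counted from the separated molecules; unless something else is named they are given in electronic energy, in the gas phase, at B3LYP-D3(BJ)/def2-SVP. The structures of the saddle point and of the minima were optimised at B3LYP-D3(BJ)/def2-SVP, and there the approach of the two molecules costs a 15.7 kcal/mol barrier in electronic energy above the separated molecules at B3LYP-D3(BJ)/def2-SVP in the gas phase. What is left once both bonds are closed? The product side comes with a -4.8 kcal/mol reaction energy in electronic energy between the separate, relaxed molecules of the two sides at B3LYP-D3(BJ)/def2-SVP in the gas phase.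

How much of this number belongs to the level at which it was obtained? Take the other basis set next. A single point on the same structures yields a 15.0 kcal/mol barrier in electronic energy above the separated molecules at B3LYP-D3(BJ)/6-31G(d)//B3LYP-D3(BJ)/def2-SVP in the gas phase. As for the difference, in electronic energy in the gas phase, the change from B3LYP-D3(BJ)/def2-SVP to B3LYP-D3(BJ)/6-31G(d)//B3LYP-D3(BJ)/def2-SVP moves the barrier, counted from the separated molecules, by 0.7 kcal/mol, which counts as about the same. For the whole step the same level returns a -6.8 kcal/mol reaction energy in electronic energy between the separate, relaxed molecules of the two sides at B3LYP-D3(BJ)/6-31G(d)//B3LYP-D3(BJ)/def2-SVP in the gas phase.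

What does the remaining level say of the same saddle point? Its single points come out as a 16.7 kcal/mol barrier in electronic energy above the separated molecules at PBE0-D3(BJ)/def2-TZVP//B3LYP-D3(BJ)/def2-SVP in the gas phase. The step as a whole has a -8.4 kcal/mol reaction energy in electronic energy between the separate, relaxed molecules of the two sides at PBE0-D3(BJ)/def2-TZVP//B3LYP-D3(BJ)/def2-SVP in the gas phase. Against the geometry's own level, in electronic energy in the gas phase, the change from B3LYP-D3(BJ)/def2-SVP to PBE0-D3(BJ)/def2-TZVP//B3LYP-D3(BJ)/def2-SVP moves the barrier, counted from the separated molecules, by 1.0 kcal/mol, which counts as about the same.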